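`[CH:2]#[N+:3][NH-:9].C1C[C:4](=[O:7])C1`

What do you actually mean by the barrier of this step, when one saddle point seems to come with several numbers?

Start with the ring of five atoms in which the bonds change, C2, N3, N9, C4 and O7, and read them off the reaction as drawn: `[CH:2]#[N+:3][NH-:9].C1C[C:4](=[O:7])C1>>C1C[C:4]2(C1)[NH:9][N:3]=[CH:2][O:7]2`. On the left, C2, N3 and N9 form a chain in one molecule, with a formal positive charge on N3 and a formal negative charge on N9. C4 and O7 are the carbonyl carbon and oxygen of the other molecule, and C4 belongs to a ring of four carbons. Two bonds form, C2-O7 and N9-C4, and they join the ends of the chain to the carbonyl group. O7-C4 drops to a single bond. C2-N3 is drawn triple on the left and double on the right. In the product both formal charges are gone, and C4 is shared by the new five-membered ring and the four-membered one. The step drawn here, read from left to right, is a 1,3-dipolar cycloaddition of a nitrile imine to a carbonyl group.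

Now the questions. How high does the path climb? From which point do we count? How far does the number move when the same structures are treated with another method?

For this answer, energies are given in electronic energy at ωB97M-V/def2-TZVP//B3LYP-D3(BJ)/def2-SVP in the gas phase, unless something else is named, and a barrier is counted from the separated molecules. On that footing, the calculation finds a barrier of 9.6 kcal/mol in electronic energy above the separated molecules at ωB97M-V/def2-TZVP//B3LYP-D3(BJ)/def2-SVP in the gas phase.

What happens when the count starts elsewhere? The same saddle point carries a barrier of 15.5 kcal/mol in electronic energy above the complex of the two partners at ωB97M-V/def2-TZVP//B3LYP-D3(BJ)/def2-SVP in the gas phase. And how far apart do the two starting points lie at the level of the geometries? Counted from the complex of the two partners the barrier in electronic energy at B3LYP-D3(BJ)/def2-SVP in the gas phase is 7.4 kcal/mol higher than counted from the separated molecules. The depth of the complex is no sharp number here: in a double-zeta basis close partners borrow each other's basis functions, and that lowers both the complex and the transition state by a few kcal/mol against the separated molecules.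

Now hold the structures still and change only the method. With the saddle point and the minima on both sides kept as optimised at B3LYP-D3(BJ)/def2-SVP, the barrier in electronic energy above the separated molecules in the gas phase comes to 7.9 kcal/mol at B3LYP-D3(BJ)/def2-SVP, 10.8 kcal/mol at B3LYP-D3(BJ)/def2-TZVP, 11.3 kcal/mol at M06-2X/def2-TZVP and 9.6 kcal/mol at ωB97M-V/def2-TZVP. How far do two of these entries stand from the geometry's own level? In electronic energy in the gas phase, the change from B3LYP-D3(BJ)/def2-SVP to B3LYP-D3(BJ)/def2-TZVP//B3LYP-D3(BJ)/def2-SVP raises the barrier, counted from the separated molecules, by 3.0 kcal/mol. Next, in electronic energy in the gas phase, the change from B3LYP-D3(BJ)/def2-SVP to M06-2X/def2-TZVP//B3LYP-D3(BJ)/def2-SVP raises the barrier, counted from the separated molecules, by 3.4 kcal/mol.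

Where does the step end up? The step has a -40.6 kcal/mol reaction energy in electronic energy between the minima at the two ends of the path at B3LYP-D3(BJ)/def2-SVP in the gas phase. It also has a -47.8 kcal/mol reaction energy in electronic energy between the minima at the two ends of the path at ωB97M-V/def2-TZVP//B3LYP-D3(BJ)/def2-SVP in the gas phase.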